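A: We begin at the reactant end of the path, with all five ring bonds in place: `CCC[c:4]1[n:1][n:5][n:3](C)[n:2]1>>CCC[C:4]#[N+:2][N-:3]C.[N:1]#[N:5]`.

B: What class of step is that?

A: As drawn, from left to right, this step is a loss of dinitrogen from a 2,5-disubstituted tetrazole to a nitrile imine.

B: Read the ring for me, atom by atom.

A: It has five atoms, one carbon and four nitrogens. C4 is joined to N1, N1 to N5, N5 to N3, N3 to N2, and N2 back to C4. The propyl chain stands on C4, and the methyl group stands on N3.

B: Which bonds have to go?

A: C4-N1 breaks, and N3-N5 breaks. Those two cuts free N1 and N5 as `N#N`, a triple bond between two nitrogens.

B: Which atoms sit at the two cuts?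

A: C4, the carbon with the propyl chain, is one end of C4-N1. N3, the nitrogen with the methyl group, is one end of N3-N5. N1 and N5 are neighbours in the ring and carry no group.

B: And what remains of the ring?

A: A chain of three ring atoms, C4, N2 and N3, in `CCC[C:4]#[N+:2][N-:3]C`. As drawn, C4 is joined to N2 by a triple bond, N2 carries a positive charge and N3 a negative one. The propyl chain stays on C4 and the methyl group stays on N3.

B: What do the numbers on this path mean?

A: Barriers are counted from the minimum at the reactant end of the path; unless something else is named they are given in electronic energy, in the gas phase, at B3LYP-D3(BJ)/def2-SVP. As for the bonds, the bond orders are of Wiberg's kind, in the IAO basis and the charges are IAO charges.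

B: Where do C4 and N1, and N3 and N5, stand close to the reactant end?

A: At 1% of the stretch of the path in which the bonds change the electronic energy at B3LYP-D3(BJ)/def2-SVP in the gas phase is 8.0 kcal/mol above the minimum at the reactant end of the path, with C4-N1 at 1.37 Å (bond order 1.30), N3-N5 at 1.41 Å (1.21).

B: Where does the transition state lie?

A: The transition state comes at 55% of the stretch of the path in which the bonds change.

B: How far have the bond changes come there?

A: Judged by how far the bond changes have come at the transition state, 68% on average (under 40% early, over 60% late), the transition state is late; the per cent of the stretch says where it lies on the way, which is another measure. The path has a single stage.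

B: How high is the barrier?

A: The calculation finds a barrier of 43.9 kcal/mol in electronic energy above the minimum at the reactant end of the path at B3LYP-D3(BJ)/def2-SVP in the gas phase, and beside it stands a barrier of 50.7 kcal/mol in electronic energy above the minimum at the reactant end of the path at ωB97M-V/def2-TZVP//B3LYP-D3(BJ)/def2-SVP in the gas phase.

B: What do C4-N1 and N3-N5 look like once the transition state is passed?

A: At 74% of the stretch of the path in which the bonds change the electronic energy at B3LYP-D3(BJ)/def2-SVP in the gas phase is 39.2 kcal/mol above the minimum at the reactant end of the path, with C4-N1 at 2.11 Å (bond order 0.22), N3-N5 at 2.29 Å (0.18). At 74% of that stretch the path is not yet at its end: the energy there lies 15.0 kcal/mol above the minimum at the product end of the path. The step carries a 24.2 kcal/mol reaction energy in electronic energy between the minima at the two ends of the path at B3LYP-D3(BJ)/def2-SVP in the gas phase.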